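Study notes, one step, drawn as `C1CC[S:5]C1.C1C[CH:4]([Br:6])C1>>C1CC[S+:5]([CH:4]2CCC2)C1.[Br-:6]`.

The forecaster pictured the sulfur coming in at C4 from the side opposite the bromine, with the C4-Br6 bond stretching and then breaking. As drawn, from left to right, this step is a bimolecular alkylation of a sulfide by an alkyl halide to a sulfonium salt. Partner A is `C1CC[S:5]C1`, which bears S5, and partner B is `[Br:6][CH:4]1CCC1`, which bears C4 and Br6. Write down what the structures show. S5-C4 forms and C4-Br6 breaks. Both partners are neutral as drawn, and the right-hand side holds a cation and an anion, so the positive charge ends up on sulfur and the negative charge on the departed bromine.

The forecaster reasoned that the transition state would carry separated charge. It argued that displacements building charge should have transition states beyond the midpoint. It concluded that this transition state would be late.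

Now the two reacting centres as drawn. The sulfur stands in a five-membered ring, and C4 is a secondary carbon in a four-membered ring. To the forecaster the sulfur was a good attacking atom but only a moderate base. The forecaster reasoned that the small ring would hold the angles at C4 tight and would resist flattening of that carbon. It also thought that the ring hydrogens would stand in the path of the incoming sulfur. A secondary carbon should already be slower than a primary one toward attack from the back, the forecaster argued, and the small ring should make matters worse. The forecaster concluded that all of this would raise the barrier above the initial complex for a displacement on a bromide.

On the geometry, the forecaster reasoned that a large atom like sulfur would give a long S5-C4 distance at the transition state. It expected C4-Br6 to be stretched past its starting length in a product-like arrangement.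

On to the calculation, where the path runs in one stage. For S5-C4 the product end has an S5-C4 distance of 1.83 Å at the product end of the path, and the optimised saddle point has an S5-C4 distance of 2.65 Å at the transition state. The forecast of 2.40 Å for S5-C4 came out 0.25 Å too short. For C4-Br6 the path opens with a C4-Br6 distance of 1.99 Å at the reactant end of the path, and the saddle point has a C4-Br6 distance of 2.66 Å at the transition state. The forecast of 2.55 Å for C4-Br6 came out 0.11 Å too short, which counts as a hit.

How far have the two bonds come at that point? By bond order is meant the Wiberg bond order in the IAO basis, by charge the IAO charge, at B3LYP-D3(BJ)/ma-def2-SVP (with p functions on hydrogen). The saddle point carries an S5-C4 bond order of 0.30 at the transition state and a C4-Br6 bond order of 0.37. S5-C4 stands at 30% of its change in bond order, and C4-Br6 stands at 61% of its change in bond order. The two forming and breaking bonds have made 46% of their change in bond order on average. The blind forecast that the transition state would be late does not hold: this is a central transition state.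

Next, the electrons moving between the molecules. In the computed structure, partner A has given up 0.25 e of charge at the transition state, and partner B has taken up 0.25 e of charge at the transition state. For the frontier orbitals of the separate molecules, the gap from the HOMO of partner A to the LUMO of partner B at B3LYP-D3(BJ)/ma-def2-SVP (with p functions on hydrogen), 5.7 eV, is smaller than the gap from the HOMO of partner B to the LUMO of partner A at B3LYP-D3(BJ)/ma-def2-SVP (with p functions on hydrogen), 8.0 eV.

Then the energies, which need their convention noted down. Unless something else is named, an energy here is an electronic energy at ωB97M-V/def2-TZVP on geometries from B3LYP-D3(BJ)/ma-def2-SVP (with p functions on hydrogen) in a conductor-like polarizable continuum model of acetonitrile, and a barrier is counted from the complex of the two partners; the geometries were optimised in that medium too. Split by molecule, the electronic distortion energy of partner A at B3LYP-D3(BJ)/ma-def2-SVP (with p functions on hydrogen) in a conductor-like polarizable continuum model of acetonitrile, 0.1 kcal/mol, is smaller than that of partner B, 24.6 kcal/mol. The other term is an electronic interaction energy of -11.0 kcal/mol between the two distorted partners at the transition state at B3LYP-D3(BJ)/ma-def2-SVP (with p functions on hydrogen) in a conductor-like polarizable continuum model of acetonitrile. As for the medium, going from the gas phase to a conductor-like polarizable continuum model of acetonitrile at B3LYP-D3(BJ)/ma-def2-SVP (with p functions on hydrogen), both on the geometries optimised in a conductor-like polarizable continuum model of acetonitrile, in electronic energy, lowers the barrier, counted from the separated molecules, by 9.3 kcal/mol.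

Across the whole step the calculation has a -9.4 kcal/mol reaction energy in electronic energy between the minima at the two ends of the path at ωB97M-V/def2-TZVP//B3LYP-D3(BJ)/ma-def2-SVP (with p functions on hydrogen) in a conductor-like polarizable continuum model of acetonitrile.

Remaining question: how high is the saddle point? Going through the functionals, with the saddle point and the minima on both sides kept as optimised at B3LYP-D3(BJ)/ma-def2-SVP (with p functions on hydrogen), the barrier in electronic energy above the complex of the two partners in a conductor-like polarizable continuum model of acetonitrile comes to 18.6 kcal/mol at B3LYP-D3(BJ)/ma-def2-SVP (with p functions on hydrogen), 24.3 kcal/mol at M06-2X/def2-TZVP, 22.5 kcal/mol at PBE0-D3(BJ)/def2-TZVP, 25.6 kcal/mol at ωB97X-D/def2-TZVP and 24.2 kcal/mol at ωB97M-V/def2-TZVP. The blind forecast of 27.0 kcal/mol for the barrier in electronic energy above the complex of the two partners at ωB97M-V/def2-TZVP//B3LYP-D3(BJ)/ma-def2-SVP (with p functions on hydrogen) in a conductor-like polarizable continuum model of acetonitrile came out 2.8 kcal/mol too high.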